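Notes to self on the imine fragmentation `C/[C:9](=[N:8]/[CH3:1])[CH2:6]C>>C[CH3:6].C[C-:9]=[N+:8]=[CH2:1]`. The forecaster thought at once of a cyclic hydrogen shift tied to a fragmentation. What the drawing shows: `C[CH2:6]/[C:9](C)=[N:8]\[CH3:1]` carries a methyl group on N8, with carbon C1 and hydrogen H1, and an ethyl group on C9 through C6. The products are `C[CH3:6]` and `[CH2:1]=[N+:8]=[C-:9]C`, the second drawn with a positive formal charge on N8 and a negative one on C9. Reading the change off the structures: C1-H1 breaks, C6-C9 breaks, and C6-H1 forms. C1-N8, drawn single in the imine, rises to a double bond in the dipole.

Now the forecast, kept short. The forecaster reasoned that the hydrogen would travel through a small cycle made of H1, C1, N8, C9 and C6. It reasoned that this geometry would force a bent transfer, and that the bending would add to the cost. The forecaster argued that the carbon-carbon bond to be cut was strong and unactivated, so that the alkane should leave unwillingly. It thought that the methyl group on C9 would give only weak support to the developing carbanion. In the forecaster's view nothing would pay for the two bonds given up except one new bond to hydrogen and a charge-separated cumulene. The forecaster concluded that the dipole should lie well above the imine in energy, and that the barrier should therefore be very high. The forecaster inferred that the saddle point would sit toward the product side, that is, a late transition state. For the geometry it expected C6-C9 to be stretched well beyond its resting length. It expected C6-H1 to be only somewhat beyond an ordinary bond from carbon to hydrogen.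

On to the computed structure, geometry before energy. The bond to the ethyl group starts with C6-C9 at 1.52 Å at the reactant end of the path, and the optimised saddle point has C6-C9 at 2.49 Å at the transition state. The forecast of 2.35 Å for C6-C9 is 0.14 Å shorter than the calculated value and counts as a hit. Next the hydrogen in flight. On its old side the calculation has C1-H1 at 1.11 Å at the reactant end of the path and then C1-H1 at 1.39 Å at the transition state. On its new side I note C6-H1 at 1.41 Å, to be set beside C6-H1 at 1.10 Å at the product end of the path. For that new bond, the blind forecast of 1.40 Å for C6-H1 at the transition state is 0.01 Å shorter than the calculated value and counts as a hit.

Then the cost. A convention to keep in mind for later: barriers are counted from the minimum at the reactant end of the path; unless something else is named they are given in electronic energy, in the gas phase, at ωB97M-V/def2-TZVP//B3LYP-D3(BJ)/def2-SVP. Between the two ends the calculation finds a reaction energy of 50.2 kcal/mol in electronic energy between the minima at the two ends of the path at ωB97M-V/def2-TZVP//B3LYP-D3(BJ)/def2-SVP in the gas phase. The climb to the saddle point comes out as a barrier in electronic energy above the minimum at the reactant end of the path at ωB97M-V/def2-TZVP//B3LYP-D3(BJ)/def2-SVP in the gas phase that comes to 93.6 kcal/mol. As to the height, the blind forecast of 78.0 kcal/mol for the barrier in electronic energy above the minimum at the reactant end of the path at ωB97M-V/def2-TZVP//B3LYP-D3(BJ)/def2-SVP in the gas phase lies 15.6 kcal/mol under the calculated value.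

Finally, where on the way does the saddle point sit? Another convention: the bond orders are of Wiberg's kind, in the IAO basis and the charges are IAO charges, at B3LYP-D3(BJ)/def2-SVP. Bond by bond, C6-C9 stands at 69% of its change in bond order at the transition state, while C6-H1 stands at 51% of its change in bond order and C1-H1 stands at 51% of its change in bond order. The underlying values are C6-C9 with a bond order of 0.30, C6-H1 with a bond order of 0.50 and C1-H1 with a bond order of 0.47. The bond between C1 and N8 appears as C1-N8 with a bond order of 1.18. For the two breaking bonds, at the transition state, C6-C9 is further along than C1-H1. Charges on the ethyl carbon, for reference: C6 with a charge of -0.27 e at the reactant end of the path and C6 with a charge of -0.39 e at the transition state. About the course as a whole, the path has a single stage, and the structure shows a synchronicity of 0.89 at the transition state. Averaged, on average the three forming and breaking bonds stand at 57% of their change in bond order at the transition state. Regarding the position of the saddle point, the blind forecast that the transition state would be late does not hold: this is a central transition state.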